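Read the drawing for its groups: in `N/[C:3](O)=[C:5](\N)[CH:4]=[O:2]>>N[C:3]1(O)[O:2][CH:4]=[C:5]1N`, C3 carries an amino group and a hydroxyl group, C5 carries an amino group, and C4, the neighbour of C5, carries one hydrogen and the carbonyl oxygen O2. In this step, as in every member of its class, a carbon-oxygen bond forms, a carbon-carbon single bond becomes a double bond, a carbon-carbon double bond becomes a single bond and a carbon-oxygen double bond becomes a single bond; the members are steps that start from one molecule, all from a public data set and recomputed here. Of a structure only the changing bonds, and which of them have an atom in common, decide on membership; 9 non-hydrogen atoms is the largest member's size. What, then, is the reactant in front of you? It is one open-chain molecule: C3 and C5 are the two carbons of a carbon-carbon double bond, and C4 is the carbon of an aldehyde group attached directly to C5. Which atoms have to meet? O2 and C3, which are linked in the reactant only through C4 and C5. The new bond C3-O2 forms. What happens to the bonds along that chain? C3-C5 drops to a single bond, C5-C4 rises to a double bond, and C4-O2 drops to a single bond. And what is new in the product? You now have a four-membered ring with one oxygen in it. C3 is a saturated carbon with four non-hydrogen neighbours: the amino group, the hydroxyl group, O2 and C5. O2 is bonded to two carbons, C3 and C4, and the ring's double bond carries the amino group on C5. Gas phase, electronic energies, barriers from the minimum at the reactant end of the path; the geometries come from B3LYP-D3(BJ)/def2-SVP. This step's barrier is 53.9 kcal/mol at B3LYP-D3(BJ)/def2-SVP and 47.7 kcal/mol at ωB97M-V/def2-TZVP: it moves by -6.2 kcal/mol. The class's own record, 123 steps computed alike: a median move of -2.1 kcal/mol, eight of ten from -4.3 kcal/mol to -0.6 kcal/mol: this step lies under the lower end of that span. The class's median move, -2.1 kcal/mol, is smaller than the allowance, so it is the allowance that counts; take the barrier at B3LYP-D3(BJ)/def2-SVP of a next step computed alike and add the median of its class; the barrier at ωB97M-V/def2-TZVP should lie within 2.2 kcal/mol of that: the sum lay that near in eight of ten or more of the steps counted. Taken as it is, this step's barrier at B3LYP-D3(BJ)/def2-SVP misses the one at ωB97M-V/def2-TZVP by 6.2 kcal/mol; the sum with the median, 51.8 kcal/mol, is 4.1 kcal/mol off, outside the allowance. This step belongs to the 123 steps counted.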